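`COc1ccccc1[CH2:7][CH2:3][Se@:2](C)=[O:4]`

The bonds to be made and broken are H7-O4, H7-C7 and C3-Se2, in the reaction `COc1ccccc1[CH2:7][CH2:3][Se@:2](C)=[O:4]>>COc1ccccc1[CH:7]=[CH2:3].C[Se:2][OH:4]`. The step drawn here, read from left to right, is a selenoxide syn elimination. The reactant `COc1ccccc1[CH2:7][CH2:3][Se@:2](C)=[O:4]` is one molecule in which a two-carbon chain links an aromatic ring to selenium. C7 is the benzylic carbon, bonded to the ring, to C3 and to two hydrogens, one of them H7. C3 is a methylene carbon bonded to C7 and Se2. Se2 bears a methyl group, C3 and O4; the link to O4 is drawn double, and Se2 is drawn as a stereocentre. The ring carbon next to the one bearing C7 carries a methoxy group. H7 leaves C7, so H7-C7 breaks, and it moves to O4, where H7-O4 forms. C3-Se2 breaks, C7-C3 rises to a double bond, and Se2-O4 drops to a single bond. Two molecules result: the terminal alkene `[CH2:3]=[CH:7]c1ccccc1OC`, with a new vinyl group on the ring, and `C[Se:2][OH:4]`, in which Se2 now bears only the methyl group and O4, and O4 bears the former H7. Both barriers count from the reactant at its lowest located minimum, at B3LYP-D3(BJ)/def2-SVP in the gas phase, with geometries and harmonic frequencies of that level; in this class one molecule passes through the saddle point. Vibrations keep half a quantum each even at absolute zero: the zero-point energy; its change on the way to the saddle point goes into the barrier. A barrier of 14.4 kcal/mol with zero-point energy stands beside this step's electronic barrier of 18.1 kcal/mol: the correction is -3.7 kcal/mol. 158 steps of the class are counted: their median correction is -3.6 kcal/mol, and four of five run from -3.9 kcal/mol to -3.1 kcal/mol; this step's correction lies inside that range. Taking 3.6 kcal/mol off the electronic barrier of each of these steps gave the one with zero-point energy to within 0.5 kcal/mol in at least four cases in five: the margin to keep. On this step the rule predicts 14.5 kcal/mol, the calculation finds 14.4 kcal/mol, 0.1 kcal/mol away, inside the margin. With the geometries unchanged, a better level, ωB97M-V/def2-TZVP, gives this step an electronic barrier of 25.4 kcal/mol.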